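Let us put the step on the board and read it slowly: `c1cc([C:8](=[O:5])/[CH:7]=[CH:6]\[O:3][SiH3:9])ccn1>>c1cc(/[C:8]([O:5][SiH3:9])=[CH:7]/[CH:6]=[O:3])ccn1`.

At first sight the forecaster pictured an intramolecular silyl migration across a Z-configured enone. The silicon on the enol oxygen O3 would pass to the carbonyl oxygen O5 through a cyclic arrangement of O3, C6, C7, C8, O5 and Si9. The forecaster assumed a concerted, pericyclic-type shift. That shift should run through a roughly trigonal-bipyramidal silicon with the two oxygens in the axial positions. The forecaster judged that silicon would tolerate this geometry well. It reasoned that the main cost should be the partial weakening of the old oxygen-silicon bond before the new one was complete. The forecaster thought the Z geometry would already hold O3 and O5 near each other. It inferred that little reorganization should be needed.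

The pyridyl ring on C8 would make O5 a slightly poorer donor, and that should raise the barrier a little. The same ring should also help the product through conjugation. The forecaster reasoned that reactant and product should lie close in energy. It expected a nearly symmetric transition state from this. The two oxygen-silicon distances should be almost equal and each stretched beyond a normal single bond, with the breaking one marginally longer than the forming one. The forecaster concluded that the low intrinsic cost of silyl shifts between oxygens and the preorganized geometry should decide the barrier. It expected the transition state to be central.

Now we read the drawing for ourselves. On the left Si9 is bonded to O3, and on the right it is bonded to O5. At silicon, O5-Si9 forms and O3-Si9 breaks. Along the chain, C6-O3 rises to a double bond and O5-C8 drops to a single bond. C8-C7 rises to a double bond, and C7-C6 drops to a single bond. The pyridine ring stays on C8 on both sides.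

The step drawn here, read from left to right, is a 1,5-shift of a silyl group between the two oxygens of a silyl enol ether of a 1,3-dicarbonyl compound. The path runs in one stage.

We begin with the bond that silicon leaves, and the calculation starts us off with O3-Si9 at 1.72 Å at the reactant end of the path. Moving along the path we meet O3-Si9 at 1.90 Å at the transition state. The forecast of 2.02 Å for O3-Si9 proved 0.12 Å too long, which counts as a hit. Now we look at the bond that silicon makes, where the saddle point has O5-Si9 at 1.91 Å. The forecast of 1.96 Å for O5-Si9 proved 0.05 Å too long, which counts as a hit. At the far end of the path we find O5-Si9 at 1.72 Å at the product end of the path. O5-Si9 at the transition state, 1.91 Å, and O3-Si9, 1.90 Å, are about the same.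

Let us turn to energies. Here the level is ωB97M-V/def2-TZVP//B3LYP-D3(BJ)/def2-SVP in the gas phase, energies are told in free energy (low modes after Grimme, 1 atm) and a barrier is measured from the minimum at the reactant end of the path, save where something else is named. The two ends of the path are separated by a reaction energy of 0.8 kcal/mol at ωB97M-V/def2-TZVP//B3LYP-D3(BJ)/def2-SVP in the gas phase, in free energy (low modes after Grimme, 1 atm), between the minima at the two ends of the path.

Two continuum checks on the climb come next. Going from the gas phase to the SMD (solvation model based on density) continuum model of acetonitrile at B3LYP-D3(BJ)/def2-SVP, in electronic energy, lowers the barrier, counted from the reactant at its lowest located minimum, by 1.5 kcal/mol. Going from the gas phase to the SMD (solvation model based on density) continuum model of toluene at B3LYP-D3(BJ)/def2-SVP, in electronic energy, moves the barrier, counted from the reactant at its lowest located minimum, by 0.6 kcal/mol: the two values count as about the same.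

Then we come to the height itself, across the functionals. Keeping the structures of the saddle point and of the minima on both sides as B3LYP-D3(BJ)/def2-SVP gave them, the barrier in free energy (low modes after Grimme, 1 atm) above the minimum at the reactant end of the path in the gas phase is 6.4 kcal/mol at B3LYP-D3(BJ)/def2-SVP, 7.3 kcal/mol at M06-2X/def2-TZVP, 5.1 kcal/mol at PBE0-D3(BJ)/def2-TZVP, 7.2 kcal/mol at ωB97X-D/def2-TZVP and 6.5 kcal/mol at ωB97M-V/def2-TZVP. The blind forecast of 14.0 kcal/mol for the barrier in free energy (low modes after Grimme, 1 atm) above the minimum at the reactant end of the path at ωB97M-V/def2-TZVP//B3LYP-D3(BJ)/def2-SVP in the gas phase proved 7.5 kcal/mol too high.

What does the saddle point look like in its bonding? By bond order is meant the Wiberg bond order in the IAO basis, by charge the IAO charge, at B3LYP-D3(BJ)/def2-SVP. At silicon the structure carries a bond order of 0.47 for O5-Si9 at the transition state and a bond order of 0.47 for O3-Si9. Along the chain we write down a bond order of 1.33 for C8-C7 and a bond order of 1.39 for C7-C6. At the two carbon-oxygen links the board gets a bond order of 1.43 for C6-O3 and a bond order of 1.38 for O5-C8.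

Beside these we set the charges, atom by atom. The oxygen that gives up silicon goes from O3 with a charge of -0.51 e at the reactant end of the path to O3 with a charge of -0.45 e at the transition state. The oxygen that receives it goes from O5 with a charge of -0.44 e at the reactant end of the path to O5 with a charge of -0.47 e at the transition state. The migrating atom goes from Si9 with a charge of 0.87 e at the reactant end of the path to Si9 with a charge of 0.85 e at the transition state.

How far have the two bonds come? O5-Si9 has covered 60% of the way to its product bond order, and O3-Si9 has covered 39% of the way to its product bond order. The two forming and breaking bonds have made 50% of their change in bond order on average, and the calculation assigns the step a synchronicity of 0.79 at the transition state. The blind forecast that the transition state would be central holds: this is a central transition state.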